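`CO/[CH:1]=[CH:8]/[CH:4]=[CH2:5].C[C:9](c1ccccc1)=[S:7]`

Notes on the phenyl/cyclopropyl pair, for later. Same in both reactions: the diene `CO/[CH:1]=[CH:8]/[CH:4]=[CH2:5]`, with its methoxy group on C1 and a methylene end at C5. Same too: the partner's reacting unit, a C9-S7 double bond with a methyl group on C9. The phenyl reaction as drawn is `CO/[CH:1]=[CH:8]/[CH:4]=[CH2:5].C[C:9](c1ccccc1)=[S:7]>>CO[C@H:1]1[CH:8]=[CH:4][CH2:5][S:7][C@:9]1(C)c1ccccc1`.

Reading the drawing: C1-C9 forms and C5-S7 forms, and a six-membered ring closes. C8-C4 rises to a double bond. C1-C8 and C4-C5 drop to single bonds, and so does C9-S7. All of this is common to both.

The one change is the remaining group on C9. The phenyl partner is `C[C:9](=[S:7])c1ccccc1`, the cyclopropyl partner `C[C:9](=[S:7])C1CC1`. The group sits directly on an atom that gains a bond, and S7 is its neighbour. Open questions: how high is the barrier with each group? Is the swap felt at C1-C9 alone, or at C5-S7 as well? How evenly do the two new bonds grow? Where does the step end?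

The convention for the energies: unless something else is named, barriers are counted from the separated molecules and given in electronic energy, in the gas phase, at ωB97M-V/def2-TZVP//B3LYP-D3(BJ)/def2-SVP. The members are compared by their exo transition states, and the endo ones are left out. The barrier question comes straight out of the calculation: going from the cyclopropyl member to the phenyl member lowers the barrier in electronic energy above the separated molecules at ωB97M-V/def2-TZVP//B3LYP-D3(BJ)/def2-SVP in the gas phase by 4.8 kcal/mol, from 15.9 kcal/mol to 11.1 kcal/mol.

Now the two transition states, bond by bond. A note on terms: by bond order is meant the Wiberg bond order in the IAO basis, at B3LYP-D3(BJ)/def2-SVP. C9 carries the group, and the bond to look at now is C1-C9. How far has it come? In the computed structures, the share of its change in bond order that C1-C9 has made at the transition state of the phenyl member, 25%, is smaller than that at the transition state of the cyclopropyl member, 32%.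

Next the bond at the neighbouring atom, S7. For the cyclopropyl member, C5-S7 stands at 50% of its change in bond order at the transition state of the cyclopropyl member, and for the phenyl member, C5-S7 stands at 55% of its change in bond order at the transition state of the phenyl member.

Which new bond is further on inside each member? Here, at the transition state of the cyclopropyl member, C1-C9 is less advanced than C5-S7. Likewise, at the transition state of the phenyl member, C5-S7 is further along than C1-C9.

Now the pair of bonds as a whole: the mean share of their change in bond order that the two forming bonds have made at the transition state of the cyclopropyl member, 41%, and that at the transition state of the phenyl member, 40%, are about the same. On how evenly they change, the synchronicity at the transition state of the cyclopropyl member, 0.77, is larger than that at the transition state of the phenyl member, 0.63. As for the position along the path, the transition state is central in both members.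

Where does the step end? For the products, the reaction energy in electronic energy between the separate, relaxed molecules of the two sides at ωB97M-V/def2-TZVP//B3LYP-D3(BJ)/def2-SVP in the gas phase for the cyclopropyl member, -30.8 kcal/mol, is higher than that for the phenyl member, -32.5 kcal/mol.

A second pair of barriers to set beside the ones above: the barrier in electronic energy above the separated molecules at B3LYP-D3(BJ)/def2-SVP in the gas phase for the cyclopropyl member, 9.7 kcal/mol, is higher than that for the phenyl member, 4.7 kcal/mol.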